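Let us start with what the drawing shows. The reactant `C[C:3]1=[C:5](O)[C:8](=[O:4])[NH:1]C1` is a ring of five atoms. C3 carries a methyl group and is doubly bonded to C5. C5 carries a hydroxyl group and is joined to C8, the carbonyl carbon, whose oxygen is O4. N1 is bonded to C8 on one side and to a ring methylene on the other, and that methylene leads back to C3. In the product `C[C:3]1([C:5](O)=[C:8]=[O:4])C[NH:1]1` we find N1, the methylene and C3 in a ring of three atoms, and C5, C8 and O4 hang off C3 as a chain with cumulated double bonds.

So we can read off what has to happen. N1-C3 forms. N1-C8 breaks. C5-C3 drops to a single bond, and C8-C5 rises to a double bond. The reacting atoms N1, C3, C5 and C8 make up a ring of four atoms at the transition state.

What would one expect from the structures alone? The forecaster reasoned that C3 is the far end of a conjugated system reaching into the carbonyl group, so the nitrogen lone pair should attack there. It therefore expected the new bond at C3 to be largely in place before the amide bond lengthens. The forecaster pictured a single transition state with two recognizable phases, an attack phase and a ring-opening phase. The forecaster argued that the small ring and the ketene unit should put the product high above the reactant, so the transition state should sit close to the product side. With no help from a solvent or a proton relay, it expected a high barrier.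

Now we walk the path. We write two conventions on the board: barriers are counted from the minimum at the reactant end of the path; unless something else is named they are given in electronic energy, in the gas phase, at B3LYP-D3(BJ)/def2-SVP, and bond orders are Wiberg bond orders in the IAO basis.

We look at the two bonds to nitrogen at a point of the climb: at 27% of the stretch of the path in which the bonds change the electronic energy at B3LYP-D3(BJ)/def2-SVP in the gas phase is 64.7 kcal/mol above the minimum at the reactant end of the path, with N1-C3 at 2.18 Å (bond order 0.04), N1-C8 at 1.54 Å (0.90).

Next we ask where each of them crosses the midpoint of its change. The calculation gives that N1-C3 reaches half of its change at 51% of the stretch of the path in which the bonds change, and N1-C8 reaches half of its change at 52% of that stretch. On the sequence: the blind forecast that N1-C3 would change before N1-C8 along the path stays open: the calculation does not settle it. On the profile of the path: the forecast that the path would run in two stages does not hold: the path has a single stage.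

Where is the top? In the calculation the transition state comes at 55% of the stretch of the path in which the bonds change. On its position: the blind forecast that the transition state would be late does not hold: judged by how far the bond changes have come, the transition state is central.

How high is it? The calculation gives a 93.8 kcal/mol barrier in electronic energy above the minimum at the reactant end of the path at B3LYP-D3(BJ)/def2-SVP in the gas phase. A single-point energy on the same geometry gives a 92.7 kcal/mol barrier in electronic energy above the minimum at the reactant end of the path at ωB97M-V/def2-TZVP//B3LYP-D3(BJ)/def2-SVP in the gas phase. On the height: the blind forecast of 56.0 kcal/mol for the barrier in electronic energy above the minimum at the reactant end of the path at B3LYP-D3(BJ)/def2-SVP in the gas phase came out 37.8 kcal/mol too low.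

What remains is the far end, where we look at the three-membered ring and the departing carbonyl carbon: at 100% of the stretch of the path in which the bonds change the electronic energy at B3LYP-D3(BJ)/def2-SVP in the gas phase is 73.4 kcal/mol above the minimum at the reactant end of the path, with N1-C3 at 1.47 Å (bond order 0.93), N1-C8 at 2.30 Å (0.11).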